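Bonds to make and break in `CC(O)(O)[N:6]=[C:9]=O.C=[CH:3]C>>C=[C:3](C)[C:9](=O)[NH:6]C(C)(O)O`: C9-C3 and N6-H3 form, C3-H3 breaks. The steps classed with this one are steps that start from two molecules, taken from a public data set and computed anew; they share one pattern of bonds with it: a carbon-carbon bond forms, a hydrogen-nitrogen bond forms, a carbon-hydrogen bond breaks and a carbon-nitrogen double bond becomes a single bond. The sorting looks at the changing bonds and at which of them share an atom, at nothing beyond in the molecules; the members hold up to 10 non-hydrogen atoms.

The molecule that holds N6 and C9 is an isocyanate: N6, C9 and a terminal oxygen in a row, with a double bond on each side of C9. C9 carries no hydrogen and has those two neighbours alone. N6 has one further neighbour, a saturated carbon bearing a methyl group and two hydroxyl groups. That gives seven non-hydrogen atoms in this partner. The other partner is propene, with three non-hydrogen atoms. Its reacting atom C3 is the middle carbon of the alkene, and it holds a double bond to a methylene end, a single bond to a methyl group, and H3, the one hydrogen on that carbon. Neither molecule carries a formal charge. H3 passes from C3 to N6, and C3 binds to C9 at the site H3 vacates. N6-C9 drops to a single bond. At the saddle point the reacting atoms C3, H3, N6 and C9 form a ring of four atoms. What is new in the product is an amide: C9 is a carbonyl carbon bonded to both N6 and C3, N6 bears the former H3, and the alkene carbon C3 bears C9 where H3 stood.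

The geometries come from B3LYP-D3(BJ)/def2-SVP; the barriers, electronic energies in the gas phase, count from the separated molecules. This step's barrier reads 60.2 kcal/mol at B3LYP/def2-SVP and 54.9 kcal/mol at B3LYP-D3(BJ)/def2-SVP, a move by -5.3 kcal/mol. Over 76 steps of the class, computed alike, that change has a median of -4.4 kcal/mol; its middle eight tenths run from -6.0 kcal/mol to -3.3 kcal/mol: this step lies inside that span. The barrier at B3LYP/def2-SVP with the class's median added came within 1.6 kcal/mol of the barrier at B3LYP-D3(BJ)/def2-SVP in eight of ten or more of these steps: allow for as much on a next step of the class. Left as it stands, this step's 60.2 kcal/mol at B3LYP/def2-SVP lies 5.3 kcal/mol from its barrier at B3LYP-D3(BJ)/def2-SVP; with the median added the sum reads 55.8 kcal/mol and misses by 0.9 kcal/mol: within the allowance. This step belongs to the 76 steps counted.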